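Which bonds have to be made and which broken in `C[C:9]1=[CH:4][CH2:3][CH:5]=[C:7](c2ccco2)[CH2:10]1>>C[c:9]1[cH:4][cH:3][cH:5][c:7](-c2ccco2)[cH:10]1.[H][H]`? The step drawn here, read from left to right, is a loss of dihydrogen from a cyclohexa-1,4-diene to an arene. One new bond forms, H3-H10, and two bonds break, H3-C3 and C10-H10. All three belong to the same step, and they involve four atoms: the hydrogens H10 and H3 and the carbons C3 and C10.

What are you looking at on the left? The reactant `C[C:9]1=[CH:4][CH2:3][CH:5]=[C:7](c2ccco2)[CH2:10]1` is a six-membered ring of carbon atoms with two double bonds, C4-C9 and C7-C5. Between those double bonds stand two methylene carbons, C3 and C10, opposite each other in the ring. Each of them carries two hydrogens, and one of each pair is named here after its carbon: H3 sits on C3, H10 on C10. The other two hydrogens stay where they are and remain on the ring in the product.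

And on the right? The named hydrogens leave as one molecule, `[H][H]`, and the ring remains as the arene `C[c:9]1[cH:4][cH:3][cH:5][c:7](-c2ccco2)[cH:10]1`. Look at what that does to the ring. C3-C4, C3-C5, C9-C10 and C10-C7, all drawn single in the reactant, gain double-bond character. C4-C9 and C7-C5 were drawn double on the left, and on the right all six ring bonds are drawn alike, as bonds of the arene.

What does this step bear at the reacting atoms? Take C10 to begin with. Its ring neighbours are C9 and C7. C9 carries a methyl group. C7 carries a furan ring, joined through the furan carbon next to the ring oxygen. Now take C3. Its ring neighbours are C4 and C5, and each of those carries one hydrogen and nothing else. So both substituents stand next to C10, and C3 has bare ring carbons on either side. The methyl group and the furan ring stay on their carbons from left to right.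

You now have the whole change in front of you, from the diene to the arene and dihydrogen. How far along its path does the saddle point of this step lie, and where does that put it among its like?

Counted from the minimum at the reactant end of the path, the energies are electronic, at B3LYP-D3(BJ)/def2-SVP in the gas phase; how far a bond has come is measured by the share made of its change in Wiberg bond order from end to end of the path. 46.6 kcal/mol up to the saddle point, -1.7 kcal/mol from end to end of the path. The saddle point has H3-H10 at 1.03 Å (bond order 0.43), H3-C3 at 1.51 Å (bond order 0.45) and C10-H10 at 1.49 Å (bond order 0.47). The 92 steps of its class, computed alike, have a median of 48% for how far the three forming and breaking bonds have come at the saddle point, and eight of ten lie between 46% and 48%; here it is 48% on the mean: this step lies at the upper edge of that span, within a point of its end. These steps split at their median reaction energy, -2.5 kcal/mol: the more downhill half has its saddle points at a median of 47%, the other half at 48%: within a point of each other: in this class the two halves do not part; this step is of the less downhill half. Three classes computed alike, in the order of their median reaction energies, each with that median and with the median of how far the bonds have come at its saddle points: 40 steps of the kind a 1,3-dipolar cycloaddition of a nitrile imine to an imine: -52.4 kcal/mol, 21%; 47 steps of the kind an uncatalysed four-centre hydrosilylation of an imine: -28.6 kcal/mol, 46%; this step's own class, 92 steps: -2.5 kcal/mol, 48%. Within 2 points of the median of this step's class: there lie eight of ten or more of its steps, and so much a next step of the class has to allow for.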